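`[H]/N=[C:9](\N)[NH:5][C:3](=O)[NH2:4]`

The bonds to be made and broken, C9-N4, N5-C9 and C3-N4, carry their atom labels in the reaction `[H]/N=[C:9](\N)[NH:5][C:3](=O)[NH2:4]>>N=[C:9](N)[NH2:4].O=[C:3]=[NH:5]`. The class of this step gathers steps that start from one molecule, drawn from a public data set and recomputed alike, in each of which, as here, a carbon-nitrogen bond forms, two carbon-nitrogen bonds break and a carbon-nitrogen single bond becomes a double bond. The sorting looks at the changing bonds and at which of them share an atom, at nothing beyond in the molecule; the members hold up to 10 non-hydrogen atoms. The reactant is guanylurea, one open chain in which two carbons are joined through N5, and N5 bears one hydrogen. C9 is the carbon of the guanidine end: beside N5 it carries an imino nitrogen and an amino nitrogen, and these two stand outside the changing bonds. C3 is the carbonyl carbon of the urea end: beside N5 it carries the oxygen and N4, a terminal amino nitrogen with two hydrogens. C9-N4 forms between this terminal nitrogen and the carbon at the other end of the chain, C3-N4 breaks, N5-C9 breaks, and N5-C3 rises to a double bond. At the saddle point C3, N4, C9 and N5 form a ring of four atoms. Two molecules come from the one: guanidine, in which C9 bears N4 in the place of N5, and isocyanic acid, in which C3 bears two double bonds, to the oxygen and to N5, and N5 bears C3 and one hydrogen. On geometries from B3LYP-D3(BJ)/def2-SVP throughout: electronic energies in the gas phase, with barriers from the minimum at the reactant end of the path. Between M06-2X/def2-TZVP and ωB97M-V/def2-TZVP this step's barrier moves by -1.7 kcal/mol: from 66.2 kcal/mol to 64.5 kcal/mol. Its class, 162 steps computed alike, has a median of -1.2 kcal/mol for that change, with eight of ten from -1.9 kcal/mol to -0.5 kcal/mol: this step lies inside that span. The barrier at ωB97M-V/def2-TZVP of a next step computed alike is estimated by its barrier at M06-2X/def2-TZVP with the class's median added, give or take 0.7 kcal/mol: the sum lay that near in eight of ten or more of the steps counted. If nothing is added, this step's barrier at M06-2X/def2-TZVP is 1.7 kcal/mol off the one at ωB97M-V/def2-TZVP; with the median added the sum reads 65.0 kcal/mol and misses by 0.5 kcal/mol: within the allowance. The 162 steps counted include this step.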